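I start with what is drawn. One partner is `C/[N+:2]([O-:6])=[CH:1]/c1ccccc1F`. C1 carries one hydrogen and a phenyl ring with a fluorine ortho to the point of attachment. N2, bonded to C1, carries a methyl group and a positive formal charge. O6 carries the negative one. The other partner is `FC[C:8]#[CH:4]`. C4 is the terminal carbon with its hydrogen, and C8 carries the fluoromethyl group. The two ends of the triple bond differ. The two ends of the unit of C1, N2 and O6 differ as well. That gives me a fork.

One branch is the substituted carbon at oxygen path, `C/[N+:2]([O-:6])=[CH:1]/c1ccccc1F.FC[C:8]#[CH:4]>>C[N:2]1[O:6][C:8](CF)=[CH:4][C@@H:1]1c1ccccc1F`. There C1-C4 forms and O6-C8 forms. The other branch is the substituted carbon at carbon path, `C/[N+:2]([O-:6])=[CH:1]/c1ccccc1F.FC[C:8]#[CH:4]>>C[N:2]1[O:6][CH:4]=[C:8](CF)[C@H:1]1c1ccccc1F`. There C1-C8 forms and O6-C4 forms. I see a five-membered ring in each product, with N2 bonded to O6. In both drawings C1-N2 drops to a single bond, and the bond between C4 and C8 goes from triple to double.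

What should the pairing be? The forecaster reasoned that O6 would be the nucleophilic end and C1 the electrophilic end. The forecaster expected that C1 would pair with C4 and O6 with C8. The forecaster argued that forming C1-C8 would place the fluoromethyl group next to the fluorophenyl ring. The forecaster thought that the pull of the fluorine might narrow this preference, but it judged that the pull would be too weak to invert it. The forecaster expected that the substituted carbon at oxygen path would have the lower barrier, and it guessed the size of the gap as well.

Unless something else is named, an energy here is an electronic energy at ωB97M-V/def2-TZVP on geometries from B3LYP-D3(BJ)/def2-SVP in the gas phase and a barrier is counted from the separated molecules. On the order of the two barriers, the blind forecast that the substituted carbon at oxygen path would have the lower barrier holds: the barrier in electronic energy above the separated molecules at ωB97M-V/def2-TZVP//B3LYP-D3(BJ)/def2-SVP in the gas phase on the substituted carbon at oxygen path, 12.1 kcal/mol, is lower than that on the substituted carbon at carbon path, 13.2 kcal/mol. The blind forecast of 2.5 kcal/mol for the gap by which the substituted carbon at oxygen path would lie below the other, both barriers taken in electronic energy above the separated molecules at ωB97M-V/def2-TZVP//B3LYP-D3(BJ)/def2-SVP in the gas phase, came out 1.4 kcal/mol too large, which counts as a hit. For the gap in the calculation, the barrier in electronic energy above the separated molecules at ωB97M-V/def2-TZVP//B3LYP-D3(BJ)/def2-SVP in the gas phase of the substituted carbon at carbon path lies 1.1 kcal/mol above that of the substituted carbon at oxygen path. The substituted carbon at oxygen path is favoured over the substituted carbon at carbon path, of the paths computed.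

Now I go to the saddle points. I want the geometry of each, then the charges. By bond order is meant the Wiberg bond order in the IAO basis, by charge the IAO charge, at B3LYP-D3(BJ)/def2-SVP. The transition state is early in both paths. One saddle point shows lengths of 2.14 Å for C1-C4 and 2.11 Å for O6-C8 at the transition state of the substituted carbon at oxygen path. The other has lengths of 2.27 Å for C1-C8 and 2.00 Å for O6-C4 at the transition state of the substituted carbon at carbon path. At the transition state of the substituted carbon at carbon path, O6-C4 and C1-C8 are about equally far along.

Next I set the charges side by side, starting with the two atoms of the partner that keeps its fluorophenyl ring. The charge on C1 at the transition state of the substituted carbon at oxygen path, -0.03 e, and that at the transition state of the substituted carbon at carbon path, -0.04 e, are about the same. The charge on O6 at the transition state of the substituted carbon at carbon path, -0.41 e, is more positive than that at the transition state of the substituted carbon at oxygen path, -0.44 e. Then I read the carbons of the triple bond. One saddle point has C4 with a charge of -0.25 e at the transition state of the substituted carbon at oxygen path and C8 with a charge of 0.01 e. The other has C8 with a charge of -0.12 e at the transition state of the substituted carbon at carbon path and C4 with a charge of -0.13 e.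

Now the products. The reaction energy in electronic energy between the separate, relaxed molecules of the two sides at ωB97M-V/def2-TZVP//B3LYP-D3(BJ)/def2-SVP in the gas phase on the substituted carbon at oxygen path, -49.2 kcal/mol, and that on the substituted carbon at carbon path, -48.5 kcal/mol, are about the same. I have one pair of barriers still to read. The barrier in electronic energy above the separated molecules at B3LYP-D3(BJ)/def2-SVP in the gas phase on the substituted carbon at oxygen path, 8.3 kcal/mol, and that on the substituted carbon at carbon path, 8.9 kcal/mol, are about the same.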